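What does this diazo ester do to the imine, atom by atom, and what does the new ring carry?

Start with the groups at the reacting atoms in the step as drawn: `COC(=O)[CH:4]=[N+:8]=[N-:7].C[C:5](C)=[N:1]C(F)(F)F>>COC(=O)[C@@H:4]1[N:8]=[N:7][N:1](C(F)(F)F)[C:5]1(C)C`.

As drawn, from left to right, this step is a 1,3-dipolar cycloaddition of a diazo compound to an imine.

In the diazo compound `COC(=O)[CH:4]=[N+:8]=[N-:7]`, C4 carries one hydrogen and the methyl ester group, whose carbonyl carbon is bonded directly to C4. C4 is doubly bonded to N8, which bears a formal positive charge, and the end nitrogen N7 bears a formal negative charge. In the imine `C[C:5](C)=[N:1]C(F)(F)F`, C5 carries two methyl groups and is doubly bonded to N1, and N1 carries the trifluoromethyl group.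

The right side is one molecule, `COC(=O)[C@@H:4]1[N:8]=[N:7][N:1](C(F)(F)F)[C:5]1(C)C`, and it holds a ring of five atoms: C4, C5, N1, N7 and N8. Two bonds are new. C4-C5 forms between the diazo carbon and the imine carbon, and N7-N1 forms between the end nitrogen and the imine nitrogen. On the old links, C4-N8 drops to a single bond and C5-N1 drops to a single bond. The formal charges on N8 and N7 are gone, and the product is drawn neutral at every atom. C4 now has four different neighbours, namely the hydrogen, the ester carbon, N8 and C5, and it is drawn with a defined configuration. C5 now has four neighbours as well, none of them a hydrogen. N1 has three: C5, N7 and the carbon of the trifluoromethyl group.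

Both levels are run on one set of geometries, from B3LYP-D3(BJ)/def2-SVP; by reaction energy is meant the difference between the separate, relaxed molecules of the two sides; the comparison is of electronic energies in the gas phase. This step's reaction energy is -13.6 kcal/mol at B3LYP-D3(BJ)/def2-SVP and -5.0 kcal/mol at B3LYP-D3(BJ)/def2-TZVP: the reaction energy shifts by +8.6 kcal/mol. In this class, with 68 steps counted, the median shift is +6.8 kcal/mol, with eight of ten between +5.6 kcal/mol and +8.4 kcal/mol; this step, one of those counted, lies over that span. As to a further step of the class, the estimate of the reaction energy at B3LYP-D3(BJ)/def2-TZVP is the value at B3LYP-D3(BJ)/def2-SVP plus 6.8 kcal/mol, give or take 1.6 kcal/mol, that span's farthest reach from its median; the margin tells how well the one level can stand in for the other in this class, not how accurate either is. Worked on this step, -13.6 kcal/mol plus 6.8 kcal/mol makes -6.8 kcal/mol; at B3LYP-D3(BJ)/def2-TZVP the calculation gives -5.0 kcal/mol, a gap of 1.8 kcal/mol, outside the margin. This step's reaction energy is better taken from ωB97M-V/def2-TZVP, which on the same geometries gives -15.8 kcal/mol.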